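At the reactant end of the path the two partners stand as drawn on the left of the reaction `C[S:4]Cc1ccccc1Cl.C[CH2:5][Br:2]>>C[S@@+:4](Cc1ccccc1Cl)[CH2:5]C.[Br-:2]`. The step drawn here, read from left to right, is a bimolecular alkylation of a sulfide by an alkyl halide to a sulfonium salt.

The sulfide `C[S:4]Cc1ccccc1Cl` has S4 bonded to two carbons: a methyl carbon and a methylene carbon attached to a benzene ring. That ring carries chlorine on the carbon next to the one that bears the methylene group. In bromoethane, `C[CH2:5][Br:2]`, C5 is the methylene carbon of the ethyl group and holds Br2. Reading across the arrow, one bond forms, S4-C5, and one breaks, C5-Br2. On the right S4 carries three carbons and a formal positive charge, and Br2 stands alone as the bromide ion. The benzene ring, the chlorine and both methyl groups keep their bonds as drawn.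

What the drawing leaves open is where the transition state lies on the path and how high it stands. The path has a single stage. Throughout, the level is B3LYP-D3(BJ)/ma-def2-SVP (with p functions on hydrogen) in a conductor-like polarizable continuum model of acetonitrile and the energies are given in electronic energy, unless something else is named; a barrier is counted from the complex of the two partners; the geometries were optimised in that medium too. Further, charges are IAO charges and bond orders are Wiberg bond orders in the IAO basis.

The atoms to watch are S4, C5 and Br2. How far apart do they stand near the reactant end, and at what energy? At 3% of the stretch of the path in which the bonds change the electronic energy at B3LYP-D3(BJ)/ma-def2-SVP (with p functions on hydrogen) in a conductor-like polarizable continuum model of acetonitrile is 6.0 kcal/mol above the complex of the two partners, with S4-C5 at 2.97 Å (bond order 0.04), C5-Br2 at 2.12 Å (0.87).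

Where does the transition state lie? The transition state lies at 49% of the stretch of the path in which the bonds change.

How far have the bond changes come there? Judged by how far the bond changes have come at the transition state, 48% on average (under 40% early, over 60% late), the transition state is central; the per cent of the stretch says where it lies on the way, which is another measure.

How high is the barrier? The calculation finds a barrier in electronic energy above the complex of the two partners at B3LYP-D3(BJ)/ma-def2-SVP (with p functions on hydrogen) in a conductor-like polarizable continuum model of acetonitrile that comes to 16.1 kcal/mol. Beside it stands a barrier in electronic energy above the complex of the two partners at ωB97M-V/def2-TZVP//B3LYP-D3(BJ)/ma-def2-SVP (with p functions on hydrogen) in a conductor-like polarizable continuum model of acetonitrile that comes to 21.6 kcal/mol.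

What lengths and bond orders do S4-C5 and C5-Br2 have on the product side of the transition state? At 76% of the stretch of the path in which the bonds change the electronic energy at B3LYP-D3(BJ)/ma-def2-SVP (with p functions on hydrogen) in a conductor-like polarizable continuum model of acetonitrile is 11.0 kcal/mol above the complex of the two partners, with S4-C5 at 2.21 Å (bond order 0.70), C5-Br2 at 2.82 Å (0.15).

At 76% of that stretch the path is not yet at its end: the energy there lies 20.1 kcal/mol above the minimum at the product end of the path. The calculation gives a reaction energy in electronic energy between the minima at the two ends of the path at B3LYP-D3(BJ)/ma-def2-SVP (with p functions on hydrogen) in a conductor-like polarizable continuum model of acetonitrile that comes to -9.1 kcal/mol.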